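I read the groups around the reacting atoms in this drawing: `C1[C@]2(C)c3c([C@](C1)(CC2)C)ccc(N(C(c1ccc(C(O)=O)cc1)=O)C[CH:3]=[CH2:7])[c:9]3>>c1(C(=O)O)ccc(cc1)C(=O)N1c2[c:9](c3c([C@]4(CC[C@@]3(CC4)C)C)cc2)[CH2:7][CH:3]C1`. C9 is the radical carbon of the aromatic ring. One neighbour of C9 carries the amide nitrogen, and the other is a ring carbon joined to the bridged framework. That nitrogen also bears a benzoyl group with a carboxylic acid on its ring. The nitrogen bears the allyl group too: a methylene, then C3, then the terminal methylene C7. The step is an attack of an aryl radical on an allyl group that makes a six-membered ring.

I commit to the bonds. One new bond is needed: C7-C9 forms. C7-C3 turns into a single bond. In the product, C3 carries the unpaired electron.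

The forecaster reasoned that an aryl radical should be very reactive. The forecaster argued that the strong new carbon-carbon bond should make the step strongly exothermic. That should mean an early transition state with a long forming bond. The forecaster expected the short tether to raise the barrier. The alkene would have to twist to bring C7 into reach, and the amide would resist that. Freezing a few rotors should add a penalty in free energy. The forecaster expected the forming bond to be slightly tighter than in an unconstrained addition.

Now I turn to the transition state. I find C7-C9 at 2.32 Å in the transition structure and C7-C3 at 1.35 Å at the saddle point. The guess of 2.32 Å for C7-C9 proved right to the printed digit. I set beside this C7-C3 at 1.32 Å at the reactant end of the path.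

How high does the barrier lie? Counting starts at the minimum on the reactant side, with gas-phase free energy (low modes treated after Grimme, 298 K, 1 atm). The origin of the geometries and energies is OrbMol v2, a neural network potential. The climb comes out as a 6.2 kcal/mol barrier. The blind guess of 8.0 kcal/mol for the barrier lay 1.8 kcal/mol too high. The barrier comes from one starting conformer.

Where does the step end? I note a reaction energy of -30.4 kcal/mol from one end of the path to the other. The new ring carries C7-C9 measuring 1.52 Å at the path's end and C7-C3 at 1.49 Å at the end of the path. The potential was fitted to ωB97M-V with def2-TZVPD.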